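Student: How do I work out what this loss of dihydrogen costs, and what the saddle point looks like?

Here is the problem in full. Take the reaction `C/[C:5]([OH:1])=[C:3](/C)[CH:6](C)N>>C[C:5](=[O:1])/[C:3](C)=[C:6](\C)N.[H][H]`. What are the barrier and the reaction energy of this step? Energies are given in electronic energy at B3LYP-D3/TZVP in the gas phase, unless something else is named, and a barrier is counted from the reactant as the data set optimised it on its own. The RGD1 data set gives the energies, at B3LYP-D3/TZVP; ours, on the set's geometries, are the bond orders and charges, at B3LYP-D3(BJ)/def2-SVP; the set assigned the saddle point to this reaction with a trained classifier, and it reports no path followed from it at a DFT level.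

Tutor: Begin with the drawn structures. The reactant `C/[C:5]([OH:1])=[C:3](/C)[CH:6](C)N` is an enol. O1 carries H1 and is bonded to C5, C5 is double-bonded to C3, and C3 is bonded to C6. C6 holds a methyl group, an amino group and H6. On the product side stand `CC(=O)/C(C)=C(\C)N` and `[H][H]`.

Now compare the two sides bond by bond. O1-H1 breaks and C6-H6 breaks. H1-H6 forms, and that gives the dihydrogen molecule. In the carbon frame, C5-O1 rises to a double bond, C5-C3 drops to a single bond, and C6-C3 rises to a double bond. Six bonds change, and the atoms H1, O1, C5, C3, C6 and H6 make a ring of six atoms at the transition state.

That leaves the questions a solver has to put. How far apart are the two hydrogens at the saddle point, and how far has each stretched from its heavy atom? The calculation gives lengths of 1.33 Å for H1-H6 and 1.68 Å for C6-H6 and 1.11 Å for O1-H1 at the transition state.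

Which of the two breaking bonds keeps the greater bond order there? A word on the measures comes in here: the charges are IAO charges and the bond orders are of Wiberg's kind, in the IAO basis, at B3LYP-D3(BJ)/def2-SVP on the data set's geometries. On the two bonds to hydrogen, the bond order of O1-H1 at the transition state, 0.60, is larger than that of C6-H6, 0.39. In shares of the change, C6-H6 has made 57% of its change in bond order at the transition state, and O1-H1 has made 29% of its change in bond order. For the new bond, H1-H6 has made 27% of its change in bond order.

What character do the two hydrogens have as they meet? The calculation gives a charge of -0.24 e on H6 and a charge of 0.25 e on H1.

Has the carbon frame shifted as well? The calculation finds a C6-C3 bond order of 1.27, a C5-C3 bond order of 1.37 and a C5-O1 bond order of 1.29.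

Where does the saddle point stand between the two sides? Averaged, the three forming and breaking bonds have made 38% of their change in bond order on average, and this is an early transition state.

How high is the climb? The calculation gives a barrier of 77.6 kcal/mol in electronic energy at B3LYP-D3/TZVP in the gas phase (above the reactant as the data set optimised it on its own). How do the two sides compare in energy? It gives a reaction energy in electronic energy at B3LYP-D3/TZVP in the gas phase (between the molecules of the two sides, each as the data set optimised it on its own) that comes to 8.0 kcal/mol. And for the way back, the addition of dihydrogen to the enaminone? There it gives a reverse barrier in electronic energy at B3LYP-D3/TZVP in the gas phase (above the separate products, each as the data set optimised it on its own) that comes to 69.5 kcal/mol.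

In short: a barrier of 77.6 kcal/mol in electronic energy at B3LYP-D3/TZVP in the gas phase (above the reactant as the data set optimised it on its own); a reaction energy of 8.0 kcal/mol in electronic energy at B3LYP-D3/TZVP in the gas phase (between the molecules of the two sides, each as the data set optimised it on its own).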